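How far along its path does the saddle point of this step lie, and does that go with the other steps of its class?

Start at the reactant end of the path, where every bond is still as drawn in `c1ccc(/[CH:7]=[CH:2]/[CH2:1][N:4]=[N+:8]=[N-:3])nc1`. This molecule has a ring of six atoms, five carbons and one nitrogen, and the ring carbon next to that nitrogen carries a three-carbon side chain. In that chain C7 stands on the ring and bears one hydrogen, C2 bears one hydrogen, and C1 is a methylene carbon. C7 and C2 share a double bond, drawn trans, and C1 is joined to C2 by a single bond. On C1 sits the azide group, three nitrogens in a row: N4 is bonded to C1, N8 in the middle carries the formal positive charge, and N3 at the open end carries the formal negative charge.

Now look at the other end of the path, `c1ccc([C@@H:7]([N:3]=[N+:8]=[N-:4])[CH:2]=[CH2:1])nc1`. The ring is untouched. The same three carbons are there, but C7 now carries the azide group, through N3, along with its hydrogen and the ring, and C2 and C1 make up a vinyl group on C7. N8 is again the middle nitrogen with the formal positive charge, and N4, now the open end, carries the formal negative charge. C7 has four different groups on it, and the product is drawn with one configuration at that carbon.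

The step drawn here, read from left to right, is a [3,3]-sigmatropic shift of an allylic azide (Winstein rearrangement).

Here is what has to change to get from one structure to the other. N3-C7 forms, between the open end of the azide group and the carbon that bears the ring. N4-C1 breaks, and the methylene carbon is no longer bonded to any nitrogen. C1-C2 rises to a double bond, and C2-C7 drops to a single bond. N3-N8 and N8-N4 are drawn as double bonds on both sides. At the reacting atoms the groups are these: the ring on C7, with its nitrogen two bonds from C7, one hydrogen each on C7 and C2, and two hydrogens on C1.

A bond's progress is the share made of its change in Wiberg bond order from end to end of the path; the energies, electronic, in the gas phase, at B3LYP-D3(BJ)/def2-SVP, count from the minimum at the reactant end of the path. The step has a barrier of 25.2 kcal/mol and a reaction energy of +6.9 kcal/mol. The saddle point in numbers: N3-C7 2.13 Å (bond order 0.34) and N4-C1 2.24 Å (bond order 0.28). There the two forming and breaking bonds have come 54% of their way on the mean; in its class, 47 steps computed alike, the median is 53% and eight of ten lie between 50% and 54%: this step lies at the upper edge of that span, within a point of its end. Cut in two at their median reaction energy, +3.7 kcal/mol, these steps part so: the less uphill half has its saddle points at a median of 50%, the other half at 54%: in this class the bonds have come less far at the saddle points of the less uphill steps; this step is of the more uphill half. Its class beside two others computed alike, in the order of their median reaction energies; each gives that median and the median of how far the bonds have come at the saddle points: a 1,3-dipolar cycloaddition of a nitrile sulfide to a nitrile, 55 steps: -51.7 kcal/mol, 20%; a 6 pi electrocyclic ring closure, 176 steps: -22.7 kcal/mol, 40%; this step's class, 47 steps: +3.7 kcal/mol, 53%. Of every 100 steps of this step's class 0 have the bond in N3-C7's place further along at the saddle point, 94 the one in N4-C1's place, and in 6 the two are level or no call can be made; in this step N4-C1 is the further along. Within 3 points of the median of this step's class: there lie eight of ten or more of its steps, and so much a next step of the class has to allow for; less far the less uphill that next step is.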